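The bonds to be made and broken in `C[CH2:6][C@H:5](CCC#N)[N+:2](C)(C)[O-:3]>>C/[CH:6]=[CH:5]\CCC#N.C[N:2](C)[OH:3]` are H6-O3, which forms, and H6-C6 and C5-N2, which both break. As drawn, from left to right, this step is a Cope elimination. The reactant `C[CH2:6][C@H:5](CCC#N)[N+:2](C)(C)[O-:3]` is a tertiary amine oxide: N2 carries two methyl groups and C5 and has a formal positive charge, and O3, bound to N2 alone, has the formal negative charge. C5 is a stereocentre as drawn and bears one hydrogen, the cyanoethyl chain, N2 and C6. C6 is a methylene carbon between C5 and a methyl group, and H6 is one of its two hydrogens. O3 and H6 are linked through N2, C5 and C6 as drawn. One molecule gives two. In `C/[CH:6]=[CH:5]\CCC#N` C6-C5 rises to a double bond, with the methyl group on C6 and the cyanoethyl chain on C5 cis across it, and each of these two carbons now bears one hydrogen. In `C[N:2](C)[OH:3]` N2 is a neutral amine nitrogen, and O3 now bears the former H6 as a hydroxyl group. Counted from the reactant at its lowest located minimum: electronic energies, gas phase, geometries from B3LYP-D3(BJ)/def2-SVP throughout. From M06-2X/def2-TZVP to ωB97M-V/def2-TZVP this step's barrier goes from 30.2 kcal/mol to 29.6 kcal/mol: by -0.6 kcal/mol. In its class the 81 steps computed alike have a median move of -0.7 kcal/mol; eight of ten moves range from -1.0 kcal/mol to 0.0 kcal/mol: this step lies inside that span. The class's median added to the barrier at M06-2X/def2-TZVP estimates the barrier at ωB97M-V/def2-TZVP for a next step computed alike, 0.7 kcal/mol being the allowance: eight of ten or more of the steps counted came within the allowance. Left as it stands, this step's 30.2 kcal/mol at M06-2X/def2-TZVP lies 0.6 kcal/mol from its barrier at ωB97M-V/def2-TZVP; adding the median gives 29.5 kcal/mol and leaves 0.1 kcal/mol: within the allowance. The 81 steps counted include this step.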